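`C[S@@:8](=[O:5])[C:6](C)(C)[CH2:1]C1CC1`

Look for H1-O5, H1-C1 and C6-S8 in this reaction: `C[S@@:8](=[O:5])[C:6](C)(C)[CH2:1]C1CC1>>C[S:8][OH:5].C[C:6](C)=[CH:1]C1CC1`. As drawn, from left to right, this step is a sulfoxide syn elimination. What is the reactant? It is a sulfoxide: S8 carries a methyl group, the oxygen O5 and the carbon C6, and its configuration is drawn as fixed. What sits on C6? You find two methyl groups and C1, a methylene carbon that bears a cyclopropyl group and H1 as one of its two hydrogens. Which bonds change? H1-O5 forms, H1-C1 breaks and C6-S8 breaks: H1 passes from C1 to O5, and S8 leaves C6. What stands on the right of the arrow? One product is a chain of methyl group, S8, O5 and H1, with the sulfur-oxygen bond drawn single, where the reactant has it double. The other is an alkene: C1-C6 rises to a double bond, with two methyl groups on C6 and the cyclopropyl group and one hydrogen on C1. Barriers are heights above the reactant at its lowest located minimum; all barriers rest on electronic energies from B3LYP-D3(BJ)/def2-SVP; no structure was relaxed in a solvent model: each such model acts on the gas-phase geometries as they are. This step's barrier stands at 22.1 kcal/mol in the gas phase and at 23.4 kcal/mol in a conductor-like polarizable continuum model of toluene; the shift with the change of medium is +1.3 kcal/mol. Looking at all 127 counted steps of this class, a median shift of +1.1 kcal/mol is found, and a span of +0.4 kcal/mol to +1.6 kcal/mol for eight of ten; this step, itself counted, lies within that span. For a further step that belongs to this class, the barrier in the gas phase plus 1.1 kcal/mol serves as the estimate of the one in the conductor-like model of toluene, in most cases within 0.7 kcal/mol, the farthest that the span runs from its median; that margin is on the change of medium alone; the margin of this class is larger than half of its median shift (0.7 kcal/mol against 1.1 kcal/mol): in eight of ten counted steps the barrier shifts the same way, by +0.4 kcal/mol at one end and +1.6 kcal/mol at the other, so the class gives the direction and not the size. Worked through for this step, 22.1 kcal/mol plus 1.1 kcal/mol equals 23.2 kcal/mol; computed in the conductor-like model of toluene, the barrier is 23.4 kcal/mol, a distance of 0.2 kcal/mol, inside the margin; without the 1.1 kcal/mol of the rule the gap is 1.3 kcal/mol.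

How often such an estimate holds was counted on some computed cases of the class; for further cases it may hold less often.

On the same geometries the more reliable ωB97M-V/def2-TZVP gives this step a gas-phase barrier of 35.0 kcal/mol.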